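Look at the two molecules as drawn, and start with the groups on the reacting carbons. In `O[CH:2]=[CH2:7]` the carbon C2 carries a hydroxyl group, and its neighbour C7 is a plain methylene end. In `C[C:1](C)=[CH:4]O` the carbon C1 carries two methyl groups, and C4 carries a hydroxyl group and one hydrogen. Each partner, then, is an alkene with a hydroxyl group on one of its two alkene carbons.

What has to happen to reach `C[C:1]1(C)[C@@H:2](O)[CH2:7][C@H:4]1O`? Two new carbon-carbon bonds are needed. C1-C2 forms, joining the dimethyl carbon to the hydroxyl carbon of the other partner. C4-C7 forms, joining the second hydroxyl carbon to the methylene end. C1-C4 drops to a single bond, and C2-C7 drops to a single bond. The product as drawn is a cyclobutane with a hydroxyl group on either side of the dimethyl carbon. At the saddle point the reacting atoms C1, C2, C7 and C4 form a ring of four atoms.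

Where do the structures come from? The saddle point and the minima on both sides of it were optimised at B3LYP-D3(BJ)/def2-SVP in the gas phase, and every other level named below is a single point on those structures. You need one convention before any energy appears: unless something else is named, an energy here is an electronic energy at B3LYP-D3(BJ)/def2-SVP in the gas phase, and a barrier is counted from the separated molecules.

Now the open questions. How high is the barrier of this step? What does the dispersion term do to it? What does a change of level do to it, with the structures kept?

Take the dispersion term to begin with: at B3LYP-D3(BJ)/def2-SVP, in electronic energy, the D3(BJ) dispersion term lowers the barrier, counted from the separated molecules, by 7.3 kcal/mol. Next comes a different level on the same structures: going from B3LYP-D3(BJ)/def2-SVP to M06-2X/def2-TZVP//B3LYP-D3(BJ)/def2-SVP, in electronic energy in the gas phase, raises the barrier, counted from the separated molecules, by 5.1 kcal/mol. Then the remaining level: going from B3LYP-D3(BJ)/def2-SVP to ωB97M-V/def2-TZVP//B3LYP-D3(BJ)/def2-SVP, in electronic energy in the gas phase, raises the barrier, counted from the separated molecules, by 4.4 kcal/mol.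

And the barriers themselves, level by level? Here you have them side by side: keeping the structures of the saddle point and of the minima on both sides as B3LYP-D3(BJ)/def2-SVP gave them, the barrier in electronic energy above the separated molecules in the gas phase is 58.3 kcal/mol at B3LYP-D3(BJ)/def2-SVP, 65.6 kcal/mol at B3LYP/def2-SVP, 63.4 kcal/mol at M06-2X/def2-TZVP and 62.7 kcal/mol at ωB97M-V/def2-TZVP.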